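`[H]/N=[CH:1]\[C:5](C)=[O+:4]/[CH2-:6]`

A: Two bonds carry this step. C6-H1 forms and C1-H1 breaks. The hydrogen H1 leaves the imine carbon C1 and ends on the methylene carbon C6.

B: Show me the starting structure.

A: It is `[H]/N=[CH:1]\[C:5](C)=[O+:4]/[CH2-:6]`. C1 bears H1 and is double-bonded to nitrogen. C1 is joined to C5, C5 carries a methyl group and is drawn with a double bond to the positively charged O4, and O4 holds the negatively charged methylene C6.

B: And what comes out?

A: The product is `C[C:5]([O:4][CH3:6])=[C:1]=N`. The formal charges are gone. C6 has become a methyl group on O4.

B: What happens to the skeleton between the two ends?

A: C5-O4 drops to a single bond. C5-C1 rises to a double bond. C1 keeps its double bond to nitrogen, so in the product it holds two double bonds.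

B: Where were the saddle point and the two minima optimised?

A: At B3LYP-D3(BJ)/def2-SVP, in the gas phase. Every other level is a single point on those geometries.

B: Then my questions are these. How high is the barrier for the transfer of H1 at each level? By how much does each level differ from the geometry's own? What does the dispersion term do?

A: The convention comes ahead of the numbers: barriers are counted from the minimum at the reactant end of the path; unless something else is named they are given in electronic energy, in the gas phase, at B3LYP-D3(BJ)/def2-SVP.

B: Good. Start with the geometry's own level.

A: For the transfer of H1 the calculation finds a barrier in electronic energy above the minimum at the reactant end of the path at B3LYP-D3(BJ)/def2-SVP in the gas phase that comes to 13.9 kcal/mol.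

B: And with the dispersion term left out?

A: That single point has a barrier in electronic energy above the minimum at the reactant end of the path at B3LYP/def2-SVP//B3LYP-D3(BJ)/def2-SVP in the gas phase that comes to 14.0 kcal/mol.

B: Next level.

A: There the result is a barrier in electronic energy above the minimum at the reactant end of the path at M06-2X/def2-TZVP//B3LYP-D3(BJ)/def2-SVP in the gas phase that comes to 12.4 kcal/mol.

B: And the remaining one?

A: It yields a barrier in electronic energy above the minimum at the reactant end of the path at ωB97M-V/def2-TZVP//B3LYP-D3(BJ)/def2-SVP in the gas phase that comes to 9.4 kcal/mol.

B: Now the reaction energies, in the same order.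

A: At the geometry's own level the step has a reaction energy in electronic energy between the minima at the two ends of the path at B3LYP-D3(BJ)/def2-SVP in the gas phase that comes to -28.2 kcal/mol. The dispersion-free single points return a reaction energy in electronic energy between the minima at the two ends of the path at B3LYP/def2-SVP//B3LYP-D3(BJ)/def2-SVP in the gas phase that comes to -28.7 kcal/mol.

B: And the other two levels?

A: One comes out with a reaction energy in electronic energy between the minima at the two ends of the path at M06-2X/def2-TZVP//B3LYP-D3(BJ)/def2-SVP in the gas phase that comes to -37.2 kcal/mol. The other has a reaction energy in electronic energy between the minima at the two ends of the path at ωB97M-V/def2-TZVP//B3LYP-D3(BJ)/def2-SVP in the gas phase that comes to -38.8 kcal/mol.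

B: Then the shifts of the barrier. Dispersion to begin with.

A: At B3LYP-D3(BJ)/def2-SVP, in electronic energy, the D3(BJ) dispersion term moves the barrier, counted from the minimum at the reactant end of the path, by 0.1 kcal/mol, which counts as about the same.

B: And against the other two levels?

A: In electronic energy in the gas phase, the change from B3LYP-D3(BJ)/def2-SVP to M06-2X/def2-TZVP//B3LYP-D3(BJ)/def2-SVP lowers the barrier, counted from the minimum at the reactant end of the path, by 1.4 kcal/mol.

B: And finally?

A: In electronic energy in the gas phase, the change from B3LYP-D3(BJ)/def2-SVP to ωB97M-V/def2-TZVP//B3LYP-D3(BJ)/def2-SVP lowers the barrier, counted from the minimum at the reactant end of the path, by 4.4 kcal/mol.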